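`Brc1ccc([C:3]2=[CH:8][CH2:4]O[CH2:9]2)cc1`

The bonds to be made and broken, H4-H9, H4-C4 and C9-H9 among them, can be read from the reaction as drawn: `Brc1ccc([C:3]2=[CH:8][CH2:4]O[CH2:9]2)cc1>>Brc1ccc(-[c:3]2[cH:8][cH:4]o[cH:9]2)cc1.[H][H]`. As drawn, from left to right, this step is a loss of dihydrogen from a five-membered ring (a 1,4-elimination across the ring). The reactant, `Brc1ccc([C:3]2=[CH:8][CH2:4]O[CH2:9]2)cc1`, is a dihydrofuran that carries a para-bromophenyl group. Its ring has five atoms: C3, C8, C4, the ring oxygen and C9. The ring oxygen links C4 and C9, the two methylene carbons that give up hydrogen. C4 bears H4 and one further hydrogen, and it is joined to C8. C9 bears H9 and one further hydrogen, and it is joined to C3. The ring's one double bond, C8-C3, lies between those two neighbours. C3 bears the para-bromophenyl group and C8 bears one hydrogen. The bromine sits on the benzene ring, and no bond to it changes. Neither does any bond to the ring oxygen.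

On the hydrogen side of the step, H4-C4 breaks, C9-H9 breaks, and H4-H9 forms, so H4 and H9 leave the ring as one molecule, `[H][H]`. Two carbon-hydrogen bonds are lost and one new bond appears. In the carbon frame, C8-C3 drops to a single bond, while C4-C8 and C3-C9 each rise to a double bond. What remains is `Brc1ccc(-[c:3]2[cH:8][cH:4]o[cH:9]2)cc1`, a furan ring with its two double bonds at C4-C8 and C3-C9, in which C4 and C9 now bear one hydrogen each and C3 keeps the para-bromophenyl group.

The geometries come from B3LYP-D3(BJ)/def2-SVP; the barriers, electronic energies in the gas phase, count from the reactant at its lowest located minimum. From B3LYP-D3(BJ)/def2-SVP to B3LYP-D3(BJ)/def2-TZVP this step's barrier goes from 51.4 kcal/mol to 53.0 kcal/mol: by +1.6 kcal/mol. Among the 149 steps of its class computed alike the median move is +0.9 kcal/mol; between +0.3 kcal/mol and +1.7 kcal/mol lie eight of ten: this step lies inside that span. What to allow for on a next step of this class computed alike: 0.8 kcal/mol around the barrier at B3LYP-D3(BJ)/def2-SVP with the class's median added, as in eight of ten or more of these steps. For this step too the sum came within the allowance: 52.3 kcal/mol, 0.7 kcal/mol from its barrier at B3LYP-D3(BJ)/def2-TZVP.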